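Start at the reactant end of the path, where every bond is still as drawn on the left of this scheme: `COC(=O)[C:9](C#N)=[N+:7]=[N-:4].O=C(C(F)(F)F)[CH:3]=[CH2:8]>>COC(=O)[C@@:9]1(C#N)[N:7]=[N:4][CH2:8][C@@H:3]1C(=O)C(F)(F)F`. As drawn, from left to right, this step is a 1,3-dipolar cycloaddition of a diazo compound to an alkene.

Take the left partner. What does C9 carry? The ester group and the cyano group, and it is double-bonded to N7, which in turn is double-bonded to the terminal nitrogen N4. N7 has a formal positive charge, N4 a formal negative one. Now the right partner. What does C3 carry? One hydrogen and a carbonyl group bearing the trifluoromethyl group, and C3 is double-bonded to C8, the methylene end.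

Read across the arrow and you can list the changes yourself. C9-C3 forms and N4-C8 forms, so two new bonds join the partners. C3-C8 drops to a single bond, and C9-N7 drops to a single bond. N7-N4 is drawn double on both sides, and the formal charges on N7 and N4 are gone. On the right, C9 has four neighbours: the ester carbon, the cyano carbon, N7 and C3. The product holds a ring of five atoms: C9, N7, N4, C8 and C3.

That much the drawing gives you. For the rest you need the calculation, and two conventions come with it. The bond orders are of Wiberg's kind, in the IAO basis. The setting, unless another is named: electronic energy, B3LYP-D3(BJ)/def2-SVP, the gas phase, with a barrier measured from the complex of the two partners.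

Where does the transition state lie? The transition state is reached at 46% of the stretch of the path in which the bonds change. Turn to C9-C3 and N4-C8 at that spot: at 46% of the stretch of the path in which the bonds change, the electronic energy at B3LYP-D3(BJ)/def2-SVP in the gas phase is 21.1 kcal/mol above the complex of the two partners, with C9-C3 at 2.33 Å (bond order 0.29), N4-C8 at 1.93 Å (0.50). How high is the barrier? The calculation gives a barrier of 21.1 kcal/mol in electronic energy above the complex of the two partners at B3LYP-D3(BJ)/def2-SVP in the gas phase. Beside it stands a barrier of 24.0 kcal/mol in electronic energy above the complex of the two partners at ωB97M-V/def2-TZVP//B3LYP-D3(BJ)/def2-SVP in the gas phase. Is this transition state early or late? Early or late is judged here by the bond orders: on average the two forming bonds have come 40% of their way at the transition state (early under 40%, late over 60%), which makes it central; the place on the way, in per cent of the stretch, is a second measure. The path has a single stage.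

Go on along the path and keep your eyes on C9-C3 and N4-C8: at 97% of the stretch of the path in which the bonds change, the electronic energy at B3LYP-D3(BJ)/def2-SVP in the gas phase is 3.8 kcal/mol below the complex of the two partners, with C9-C3 at 1.73 Å (bond order 0.84), N4-C8 at 1.49 Å (0.98). The path goes on beyond the point at 97% of that stretch: the energy there is still 9.4 kcal/mol above the minimum at the product end of the path. For the step as a whole, the computed result is a -13.2 kcal/mol reaction energy in electronic energy between the minima at the two ends of the path at B3LYP-D3(BJ)/def2-SVP in the gas phase. On the same geometries the more reliable ωB97M-V/def2-TZVP gives this step a reaction energy of -20.4 kcal/mol.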